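Groups at the reacting atoms, straight off the drawing: `CC(C)C[C:2](=[O:8])[CH:5]=[C:7]=[O:4].C1C[C:1](=[O:9])C1>>CC(C)C[C:2]1=[CH:5][C:7](=[O:4])[O:9][C:1]2(CCC2)[O:8]1`. The step drawn here, read from left to right, is a [4+2] cycloaddition of an alpha-oxoketene with a carbonyl compound to a 1,3-dioxin-4-one.

The left partner is the open chain `CC(C)C[C:2](=[O:8])[CH:5]=[C:7]=[O:4]`. An isobutyl group sits on C2 through its methylene end, and C2 is a ketone carbon, doubly bonded to O8. The other neighbour of C2 is C5, which carries one hydrogen. C5 is doubly bonded to C7, and C7 is doubly bonded to O4; C7 is the carbonyl carbon of the ketene unit and carries no substituent of its own. Along the chain, O8, C2, C5 and C7 are the four atoms that the alpha-oxoketene brings to the reaction. The right partner is `[O:9]=[C:1]1CCC1`, cyclobutanone, a four-membered carbon ring. C1 is its carbonyl carbon, doubly bonded to O9 and flanked by two ring methylene groups, with no hydrogen on it.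

Two bonds form: O8-C1, from the ketone oxygen of the chain to the carbonyl carbon of the ring, and C7-O9, from the ring's carbonyl oxygen to the ketene carbon. C2-C5 rises to a double bond. O8-C2, C5-C7 and C1-O9 each drop to a single bond.

The product is `CC(C)C[C:2]1=[CH:5][C:7](=[O:4])[O:9][C:1]2(CCC2)[O:8]1`, with a new six-membered ring of C2, C5, C7, O9, C1 and O8. C1 now bears both O8 and O9 and belongs to both rings. C2 keeps the isobutyl group, and C7 bears O9 beside its carbonyl oxygen O4.

Both barriers are electronic energies in the gas phase, counted from the complex of the two partners, on geometries from B3LYP-D3(BJ)/def2-SVP. Counted from the separated molecules this step's barrier at B3LYP-D3(BJ)/def2-SVP is negative, -3.1 kcal/mol: the two first bind to a complex 10.9 kcal/mol below them, and the saddle point still lies below where they started; so the barriers here count from that complex. The depth of the complex is no sharp number here: in a double-zeta basis close partners borrow each other's basis functions, and that lowers both the complex and the transition state by a few kcal/mol against the separated molecules. From B3LYP-D3(BJ)/def2-SVP to B3LYP-D3(BJ)/def2-TZVP this step's barrier goes from 7.8 kcal/mol to 9.1 kcal/mol: by +1.3 kcal/mol. Among the 248 steps of its class computed alike the median move is +1.7 kcal/mol; between +0.8 kcal/mol and +2.4 kcal/mol lie eight of ten: this step lies inside that span. The barrier at B3LYP-D3(BJ)/def2-SVP with the class's median added came within 0.9 kcal/mol of the barrier at B3LYP-D3(BJ)/def2-TZVP in eight of ten or more of these steps: allow for as much on a next step of the class. For this step too the sum came within the allowance: 9.5 kcal/mol, 0.4 kcal/mol from its barrier at B3LYP-D3(BJ)/def2-TZVP; taken as it is, the barrier at B3LYP-D3(BJ)/def2-SVP misses that at B3LYP-D3(BJ)/def2-TZVP by 1.3 kcal/mol; this step is one of the 248 steps counted.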